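The forecaster saw the drawn structures, the bonds that change, the level and the medium. It saw nothing of the results: no energy, no length, no bond order, no charge.

What is drawn? The reaction is `c1ccc(CC[C:6]#[CH:4])cc1.Cl[B:5](Cl)[Cl:1]>>Cl[B:5](Cl)/[C:6](CCc1ccccc1)=[CH:4]\[Cl:1]`. As drawn, from left to right, this step is a haloboration of an alkyne, boron and the halogen adding to one side over four centres. Partner A is `[CH:4]#[C:6]CCc1ccccc1`, which bears C4 and C6, and partner B is `Cl[B:5](Cl)[Cl:1]`, which bears Cl1 and B5.

Which atoms take part? C4 is the terminal alkyne carbon and keeps its hydrogen. C6 is the internal alkyne carbon and carries the chain, with two saturated carbons between it and the phenyl ring. Boron carries three chlorine atoms, and Cl1 is the one that moves. Two bonds form, C6-B5 and C4-Cl1, and one breaks, B5-Cl1. On the product side, C6 carries boron with its two remaining chlorines, and C4 carries Cl1 beside its hydrogen.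

What might be reasoned from these structures alone? The forecaster pictured the empty orbital on boron as the electrophile and the alkyne pi system as the nucleophile. It expected the four-centred arrangement and the loss of the alkyne conjugation to cost energy, but was mistaken about the conjugation: this alkyne is not conjugated, and what is lost is a pi bond. It reasoned that the strong new carbon-boron bond and the polarisable boron-chlorine bond should offset that cost. The forecaster reasoned that B5-Cl1 would be stretched moderately from its normal length at the transition state. It expected C4-Cl1 to be still long there. The forecaster concluded that the transition state would be central because the partial bonds should stand at intermediate degrees of completion and the energy released should be moderate.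

Is there a saddle point for this motion of four centres? The calculation locates a transition state with a single imaginary frequency of 211i cm-1. Of the stretching of the three forming and breaking bonds in the imaginary mode, C4-Cl1 makes up 82%.

How far has the breaking bond stretched? Partner B enters with B5-Cl1 measuring 1.75 Å at the reactant end of the path. The optimised structure then has B5-Cl1 measuring 1.95 Å at the transition state; the forecast of 1.98 Å for B5-Cl1 was 0.03 Å too long, which counts as a hit.

And the new bond to chlorine? The path ends with C4-Cl1 measuring 1.75 Å at the product end of the path, and the transition state has C4-Cl1 measuring 2.42 Å at the transition state; the forecast of 2.40 Å for C4-Cl1 was 0.02 Å too short, which counts as a hit.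

Where does the carbon-boron bond stand? The transition state has C6-B5 measuring 1.66 Å, and the path closes with C6-B5 measuring 1.56 Å at the product end of the path.

How far has each bond come in its own change? For this question, the bond orders are of Wiberg's kind, in the IAO basis and the charges are IAO charges, at B3LYP-D3(BJ)/def2-SVP. The transition state has C6-B5 with a bond order of 0.71 at the transition state, C4-Cl1 with a bond order of 0.29 and B5-Cl1 with a bond order of 0.79. C6-B5 stands at 72% of its change in bond order; C4-Cl1 stands at 28% of its change in bond order; B5-Cl1 stands at 35% of its change in bond order. C6-B5 is further along than C4-Cl1 at the transition state, and at the transition state, C6-B5 is further along than B5-Cl1. The three forming and breaking bonds have made 45% of their change in bond order on average at the transition state, and the structure has a synchronicity of 0.70 at the transition state. The blind forecast that the transition state would be central holds: the transition state is central.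

How much charge has moved between the two partners? Partner A has given up 0.35 e of charge at the transition state, and partner B has taken up 0.35 e of charge at the transition state. The terminal carbon goes from -0.24 e on C4 at the reactant end of the path to 0.02 e on C4 at the transition state. The migrating chlorine goes from -0.04 e on Cl1 at the reactant end of the path to -0.15 e on Cl1 at the transition state.

What remains is the energy of the step. Here energies are given in electronic energy at PBE0-D3(BJ)/def2-TZVP//B3LYP-D3(BJ)/def2-SVP in the gas phase, unless something else is named, and a barrier is counted from the separated molecules. The step as a whole comes with a reaction energy of -21.6 kcal/mol in electronic energy between the separate, relaxed molecules of the two sides at PBE0-D3(BJ)/def2-TZVP//B3LYP-D3(BJ)/def2-SVP in the gas phase. For the climb to the transition state, the calculation gives a 10.5 kcal/mol barrier in electronic energy above the separated molecules at PBE0-D3(BJ)/def2-TZVP//B3LYP-D3(BJ)/def2-SVP in the gas phase. The blind forecast of 20.0 kcal/mol for the barrier in electronic energy above the separated molecules at PBE0-D3(BJ)/def2-TZVP//B3LYP-D3(BJ)/def2-SVP in the gas phase was 9.5 kcal/mol too high.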